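`C[C@H:2]([CH:3]=[CH2:5])[O:4][C:8](C)=[CH2:7]`

Six atoms make up the ring in which everything happens here: C2, C3, C5, C7, C8 and O4. In the reactant `C[C@H:2]([CH:3]=[CH2:5])[O:4][C:8](C)=[CH2:7]` five of the six links of that ring are already bonds. O4 joins the stereocentre C2 to the vinylic carbon C8, C2 carries the vinyl group made of C3 and C5, and C8 carries the terminal methylene C7 as well as a methyl group. The sixth link, between the two methylene ends C5 and C7, is open. In the product `C/[CH:2]=[CH:3]/[CH2:5][CH2:7][C:8](C)=[O:4]` this link is a single bond, while C2 and O4 are no longer joined.

Reading the two drawings against each other gives the full list of changes. C7-C5 forms. O4-C2 breaks. C8-O4 rises to a double bond and becomes the carbonyl group of a methyl ketone; C2-C3 rises to a double bond as well, drawn with the trans arrangement. C7-C8 drops to a single bond, and so does C3-C5. At the transition state the six reacting atoms form a ring of boat shape.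

The drawings leave several matters open. Where along the path does the transition state lie? How high is it? Do the bond that forms and the bond that breaks change together, or one after the other?

Two conventions are needed to follow the path: what follows is electronic energy at B3LYP-D3(BJ)/def2-SVP in the gas phase wherever nothing else is named, with each barrier counted from the minimum at the reactant end of the path, and the bond orders are of Wiberg's kind, in the IAO basis.

The place to look on the way up is the pair of links that decide the connectivity, the carbon-oxygen bond at the stereocentre and the gap between the two methylene carbons. In the calculation, 23% into the stretch of the path in which the bonds change, the electronic energy at B3LYP-D3(BJ)/def2-SVP in the gas phase stands at 23.5 kcal/mol above the minimum at the reactant end of the path; C7-C5 is 2.62 Å long (bond order 0.11), O4-C2 is 1.75 Å long (0.63).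

The same two distances, and the energy, are worth reading again at a station nearer the middle of the stretch. There, 51% into that stretch the energy stands at 26.2 kcal/mol; C7-C5 is 2.32 Å long (bond order 0.41), O4-C2 is 2.07 Å long (0.27).

As for the location of the saddle point, the transition state comes at 41% of the stretch of the path in which the bonds change. Its height comes out as a barrier of 27.4 kcal/mol in electronic energy above the minimum at the reactant end of the path at B3LYP-D3(BJ)/def2-SVP in the gas phase. On the same geometries, the second method yields a barrier of 33.9 kcal/mol in electronic energy above the minimum at the reactant end of the path at ωB97M-V/def2-TZVP//B3LYP-D3(BJ)/def2-SVP in the gas phase.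

What remains is the question of sequence, which the computed bond orders along the whole stretch settle for this one case: along the path O4-C2 changes before C7-C5.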